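Notes to self, the step as drawn: `c1ccc(-[c:4]2ccc[c:7]([O:1][CH2:2][CH:10]=[CH2:5])[cH:3]2)cc1>>C1=C[C:7](=[O:1])[C@@H:3]([CH2:5][CH:10]=[CH2:2])[C:4](c2ccccc2)=C1`. The ether oxygen O1 sits on the ring carbon C7 and carries the allyl chain C2, C10, C5, with C5 as its terminal methylene. C3 is the ring carbon between C7 and C4, it has one hydrogen, and C4 carries the phenyl group. In the product the six-membered ring keeps all its carbons, C7 is a ketone carbon, and C3 has the allyl chain and a hydrogen.

As drawn, from left to right, this step is a Claisen-type [3,3]-sigmatropic rearrangement of an allyl vinyl or allyl aryl ether, sulfide or amine.

Bookkeeping from the drawing: C3-C5 forms and O1-C2 breaks. C7-O1 and C2-C10 each rise to a double bond. C10-C5, C3-C7 and C4-C3 each drop to a single bond. At the saddle point six of the seven labelled atoms form a ring, in a boat shape, and C4-C3 lies outside that ring.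

What would one guess from the structures? The forecaster reasoned from the chair barrier of an ordinary allyl aryl ether, and it thought the boat would sit above that. It reasoned that the phenyl group on C4 would add further cost as the allyl end approached C3. The forecaster expected the product to lie above the ether because the new carbon-oxygen double bond and carbon-carbon single bond would not compensate for the lost aromatic ring. It thought conjugation of the phenyl group with the dienone would offset a little of that loss.

Now the calculation. The level is ωB97M-V/def2-TZVP//B3LYP-D3(BJ)/def2-SVP in the gas phase, the energies are given in electronic energy and a barrier is counted from the reactant at its lowest located minimum, unless something else is named. The climb to the saddle point comes out as a barrier of 44.4 kcal/mol in electronic energy above the reactant at its lowest located minimum at ωB97M-V/def2-TZVP//B3LYP-D3(BJ)/def2-SVP in the gas phase. The blind forecast of 38.0 kcal/mol for the barrier in electronic energy above the reactant at its lowest located minimum at ωB97M-V/def2-TZVP//B3LYP-D3(BJ)/def2-SVP in the gas phase lies 6.4 kcal/mol under the calculated value.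

Next, the same saddle point in other kinds of energy. Zero-point energy enters with a barrier of 42.6 kcal/mol in electronic energy with zero-point energy above the reactant at its lowest located minimum at ωB97M-V/def2-TZVP//B3LYP-D3(BJ)/def2-SVP in the gas phase. Then comes a barrier of 42.5 kcal/mol in enthalpy above the reactant at its lowest located minimum at ωB97M-V/def2-TZVP//B3LYP-D3(BJ)/def2-SVP in the gas phase. The next rung is a barrier of 43.3 kcal/mol in free energy (harmonic, 1 atm) above the reactant at its lowest located minimum at ωB97M-V/def2-TZVP//B3LYP-D3(BJ)/def2-SVP in the gas phase. Switching the standard state gives a barrier of 43.3 kcal/mol in free energy (harmonic, 1 M) above the reactant at its lowest located minimum at ωB97M-V/def2-TZVP//B3LYP-D3(BJ)/def2-SVP in the gas phase.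

Remember what the Grimme treatment does: each vibration's entropy is placed between that of a harmonic oscillator and that of a free rotor, nearer the rotor the softer the vibration, while zero-point energy and enthalpy stay harmonic. That treatment gives a barrier of 43.0 kcal/mol in free energy (low modes after Grimme, 1 atm) above the reactant at its lowest located minimum at ωB97M-V/def2-TZVP//B3LYP-D3(BJ)/def2-SVP in the gas phase. At the other standard state it gives a barrier of 43.0 kcal/mol in free energy (low modes after Grimme, 1 M) above the reactant at its lowest located minimum at ωB97M-V/def2-TZVP//B3LYP-D3(BJ)/def2-SVP in the gas phase.

Where does the count start? The minimum at the end of the path is a starting point of its own, and from there the calculation has a barrier of 43.6 kcal/mol in electronic energy above the minimum at the reactant end of the path at ωB97M-V/def2-TZVP//B3LYP-D3(BJ)/def2-SVP in the gas phase.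

Last question: where does the step lead? The path has a reaction energy that comes to 9.3 kcal/mol in electronic energy between the minima at the two ends of the path at ωB97M-V/def2-TZVP//B3LYP-D3(BJ)/def2-SVP in the gas phase. The cheaper level has a reaction energy that comes to 9.9 kcal/mol in electronic energy between the minima at the two ends of the path at B3LYP-D3(BJ)/def2-SVP in the gas phase. The step has a reaction energy that comes to 8.2 kcal/mol in electronic energy between the reactant and the product, each at its lowest located minimum at ωB97M-V/def2-TZVP//B3LYP-D3(BJ)/def2-SVP in the gas phase. The blind forecast of 6.0 kcal/mol for the reaction energy in electronic energy between the reactant and the product, each at its lowest located minimum at ωB97M-V/def2-TZVP//B3LYP-D3(BJ)/def2-SVP in the gas phase lies 2.2 kcal/mol under the calculated value.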